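The question is what takes place at each reacting atom in `C/[N:5]=[C:2](\C1OCCO1)[O:1][c:9]1ccccc1>>C[N:5]([C:2](C1OCCO1)=[O:1])[c:9]1ccccc1`, with C9-N5 to be made and C9-O1 to be broken.

The step drawn here, read from left to right, is a Chapman rearrangement.

The reactant is one neutral molecule built around C2, a carbon with three neighbours. C2 carries a double bond to N5, a single bond to O1, and a single bond to a carbon of a five-membered dioxolane ring, which holds three carbons and two oxygens. That ring carbon lies between the two ring oxygens and bears one hydrogen. N5 bears a methyl group as its one substituent. O1 links C2 to C9, and C9 is one carbon of an unsubstituted phenyl ring. N5 and O1 both stand on C2, so the atoms O1, C2 and N5 form a chain, with the phenyl ring attached at the oxygen end.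

One bond forms and one breaks. C9-N5 forms, which gives the phenyl ring a new partner at the nitrogen end of that chain. C9-O1 breaks, which parts O1 from the ring. O1-C2 rises to a double bond, and C2-N5 drops to a single bond. New in the product are a carbonyl group at C2, with O1 as its oxygen, and a nitrogen N5 bearing three carbon substituents, which makes the product a tertiary amide. No bond to hydrogen changes, the dioxolane ring has the same bonds on both sides of the arrow, and no atom carries a formal charge on either side.

Both barriers count from the reactant at its lowest located minimum, at B3LYP-D3(BJ)/def2-SVP in the gas phase, with geometries and harmonic frequencies of that level; in this class one molecule passes through the saddle point.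

The energy that vibrations keep at absolute zero, the zero-point energy, differs between starting point and saddle point: that difference is added.

In electronic energy 40.9 kcal/mol, with zero-point energy 39.2 kcal/mol: this reaction's correction comes to -1.7 kcal/mol.

In the 127 reactions counted for this class the median correction is -1.7 kcal/mol, four in five from -1.9 kcal/mol to -1.4 kcal/mol.

Taking 1.7 kcal/mol off the electronic barrier of each of these reactions gave the one with zero-point energy to within 0.3 kcal/mol in at least four cases in five: the margin to keep.

For this reaction the median correction gives 39.2 kcal/mol, the computed barrier 39.2 kcal/mol: a gap of 0.0 kcal/mol, inside the margin.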